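The reactant `C=[C:2]1C[CH:3]=[C:1](O)[O:4]1` is a ring of five atoms. Its ring oxygen O4 joins two carbons: C2, which carries a methylene group outside the ring by a double bond, and C1, which carries a hydroxyl group and is drawn with a double bond to C3. One saturated ring carbon links C3 and C2.

What has to happen to reach `C=C1CC1C(=O)O`? The labelled reaction is `C=[C:2]1C[CH:3]=[C:1](O)[O:4]1>>C=[C:2]1C[CH:3]1[C:1](O)=[O:4]`. The bond C2-O4 breaks, and the bond C2-C3 forms. With that, C2, C3 and the saturated carbon between them make up a ring of three atoms, which keeps the methylene group on C2. C1 now stands outside that ring. C1-C3 drops to a single bond, and C1-O4 rises to a double bond, so C1 with its hydroxyl group and O4 becomes a carboxylic acid group on C3.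

Which atoms take part at the saddle point? They are C1, C2, C3 and O4, and there the reacting atoms form a ring of four atoms.

How high is the barrier, and how does the product end compare with the reactant end? An energy needs its convention beforehand: the level is B3LYP-D3(BJ)/def2-SVP in the gas phase and the energies are given in electronic energy, unless something else is named; a barrier is counted from the minimum at the reactant end of the path. At the geometry's own level the climb to the saddle point is a barrier of 57.8 kcal/mol in electronic energy above the minimum at the reactant end of the path at B3LYP-D3(BJ)/def2-SVP in the gas phase. The two minima are separated by a reaction energy of 0.6 kcal/mol in electronic energy between the minima at the two ends of the path at B3LYP-D3(BJ)/def2-SVP in the gas phase.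

What does the number become at the other levels, each a single point on these optimised geometries? Taking the neighbouring level by name, the calculation yields a barrier of 58.1 kcal/mol in electronic energy above the minimum at the reactant end of the path at B3LYP/def2-SVP//B3LYP-D3(BJ)/def2-SVP in the gas phase, beside a reaction energy of 0.2 kcal/mol in electronic energy between the minima at the two ends of the path at B3LYP/def2-SVP//B3LYP-D3(BJ)/def2-SVP in the gas phase. Against the geometry's own level, in electronic energy in the gas phase, the change from B3LYP-D3(BJ)/def2-SVP to B3LYP/def2-SVP//B3LYP-D3(BJ)/def2-SVP moves the barrier, counted from the minimum at the reactant end of the path, by 0.3 kcal/mol, which counts as about the same.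

What comes next? This single point has a barrier of 62.6 kcal/mol in electronic energy above the minimum at the reactant end of the path at M06-2X/def2-TZVP//B3LYP-D3(BJ)/def2-SVP in the gas phase, with a reaction energy of 0.4 kcal/mol in electronic energy between the minima at the two ends of the path at M06-2X/def2-TZVP//B3LYP-D3(BJ)/def2-SVP in the gas phase. In electronic energy in the gas phase, the change from B3LYP-D3(BJ)/def2-SVP to M06-2X/def2-TZVP//B3LYP-D3(BJ)/def2-SVP raises the barrier, counted from the minimum at the reactant end of the path, by 4.8 kcal/mol.

And the remaining level? Here the computed values are a barrier of 60.1 kcal/mol in electronic energy above the minimum at the reactant end of the path at ωB97M-V/def2-TZVP//B3LYP-D3(BJ)/def2-SVP in the gas phase and a reaction energy of 1.3 kcal/mol in electronic energy between the minima at the two ends of the path at ωB97M-V/def2-TZVP//B3LYP-D3(BJ)/def2-SVP in the gas phase. In electronic energy in the gas phase, the change from B3LYP-D3(BJ)/def2-SVP to ωB97M-V/def2-TZVP//B3LYP-D3(BJ)/def2-SVP raises the barrier, counted from the minimum at the reactant end of the path, by 2.3 kcal/mol.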